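The reaction as drawn is `Br[C:6]([CH:4]=[CH2:5])=[CH2:2].CC1(C)CC(C)(C)[C:1]1=[S:8]>>CC1(C)CC(C)(C)[C:1]12[CH2:2][C:6](Br)=[CH:4][CH2:5][S:8]2`. A bromine stands on C6, which is bonded to the methylene end C2 and to C4, and C4 carries the other methylene end, C5. On the other side, C1 carries the sulfur S8 and has a ring carbon on either hand, each of these bearing two methyl groups. That molecule is a four-membered carbon ring. What must change can be read straight from the drawing. Two bonds form, C2-C1 and C5-S8. C1-S8, C2-C6 and C4-C5 each drop to a single bond, and C6-C4 rises to a double bond. The product has a six-membered ring joined to the four-membered ring through one shared carbon. The step drawn here, read from left to right, is a hetero-Diels-Alder reaction of a diene with a thiocarbonyl compound.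

How high is the barrier on the way there? A careful reader asks at once which energy is meant, and counted from what. Those choices have to be fixed before any number can be read: here the level is ωB97M-V/def2-TZVP//B3LYP-D3(BJ)/def2-SVP in the gas phase, energies are told in electronic energy and a barrier is measured from the separated molecules, save where something else is named. On that footing the step has a 19.5 kcal/mol barrier at ωB97M-V/def2-TZVP//B3LYP-D3(BJ)/def2-SVP in the gas phase, in electronic energy, above the separated molecules.

But is a bare electronic energy the quantity wanted? Does zero-point energy move it? The step then has a 21.2 kcal/mol barrier at ωB97M-V/def2-TZVP//B3LYP-D3(BJ)/def2-SVP in the gas phase, in electronic energy with zero-point energy, above the separated molecules. The enthalpy of activation is the difference in enthalpy between the transition state and the starting molecules, the heat that has to go in at constant pressure to reach the saddle point. For this quantity the calculation arrives at a 20.4 kcal/mol barrier at ωB97M-V/def2-TZVP//B3LYP-D3(BJ)/def2-SVP in the gas phase, in enthalpy, above the separated molecules.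

What of free energy? Two further choices come with it: the handling of the low modes and the standard state. The harmonic treatment yields a 35.4 kcal/mol barrier at ωB97M-V/def2-TZVP//B3LYP-D3(BJ)/def2-SVP in the gas phase, in free energy (harmonic, 1 atm), above the separated molecules. With the low modes after Grimme, the step shows a 35.8 kcal/mol barrier at ωB97M-V/def2-TZVP//B3LYP-D3(BJ)/def2-SVP in the gas phase, in free energy (low modes after Grimme, 1 atm), above the separated molecules. Which standard state is meant? The harmonic treatment also comes with a 33.5 kcal/mol barrier at ωB97M-V/def2-TZVP//B3LYP-D3(BJ)/def2-SVP in the gas phase, in free energy (harmonic, 1 M), above the separated molecules. The low modes after Grimme likewise come with a 33.9 kcal/mol barrier at ωB97M-V/def2-TZVP//B3LYP-D3(BJ)/def2-SVP in the gas phase, in free energy (low modes after Grimme, 1 M), above the separated molecules.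

One question remains open: where does the count begin? Two partners can start apart, or from the complex that they form. How far apart do those two zeros lie? Counted from the complex of the two partners the barrier in electronic energy at B3LYP-D3(BJ)/def2-SVP in the gas phase is 3.2 kcal/mol higher than counted from the separated molecules. One caution: in a basis of this size each partner borrows the other's basis functions once the two are close, which lowers the complex and the transition state by a few kcal/mol against the separated molecules (basis-set superposition). The minimum at the reactant end of the path is a starting point of its own. Counted from it, the step has a 21.8 kcal/mol barrier at ωB97M-V/def2-TZVP//B3LYP-D3(BJ)/def2-SVP in the gas phase, in electronic energy, above the complex of the two partners. The free-energy count from the same minimum, with the low modes after Grimme, gives a 26.1 kcal/mol barrier at ωB97M-V/def2-TZVP//B3LYP-D3(BJ)/def2-SVP in the gas phase, in free energy (low modes after Grimme, 1 atm), above the complex of the two partners.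

And where does the step lead? The path shows a -31.2 kcal/mol reaction energy at B3LYP-D3(BJ)/def2-SVP in the gas phase, in electronic energy, between the minima at the two ends of the path. The step has a -34.2 kcal/mol reaction energy at ωB97M-V/def2-TZVP//B3LYP-D3(BJ)/def2-SVP in the gas phase, in electronic energy, between the minima at the two ends of the path.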